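What did the forecaster have? It had no number of the calculation. It had the structures, the bonds that change, the level and the medium. I start from the same place. The reaction as drawn is `N[CH:5]=[O:1].CN/[C:2]([OH:8])=[CH:9]/C>>CN[C:2](=[O:8])[CH:9](C)[CH:5](N)[OH:1]`. Partner A is `C/[CH:9]=[C:2](\[OH:8])NC`, which bears C2, H8, O8 and C9, and partner B is `N[CH:5]=[O:1]`, which bears O1 and C5.

I read the drawing. In partner A, C9 is double-bonded to C2. C2 also carries O8 and a nitrogen, and O8 carries H8. In partner B, C5 is double-bonded to O1, and C5 also carries an amino group. C5-C9 forms. O8-H8 breaks. O1-H8 forms. C9-C2 drops to a single bond, C2-O8 rises to a double bond, and C5-O1 drops to a single bond. I count the reacting atoms: C2, C9, C5, O1, H8 and O8. That makes a ring of six.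

Now I follow the forecaster's line. The forecaster reasoned that the nitrogen on C2 would push electron density through the double bond onto C9. It reasoned that C9 would then be a good carbon nucleophile. The forecaster thought the amino group on C5 would blunt the carbonyl of partner B. It expected O1 to accept the proton well and to assist the transfer somewhat. The forecaster argued that the step should be clearly exothermic. It reasoned that this should leave C5-C9 still long at the transition state. The forecaster expected O8-H8 to be stretched there as well. The forecaster concluded that the barrier would come from a balance of the weak carbonyl against the activated partner A and the cyclic assistance. It concluded that the transition state would be central overall.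

I turn to the calculation. What follows is electronic energy at ωB97M-V/def2-TZVP on geometries from B3LYP-D3(BJ)/def2-SVP in the gas phase wherever nothing else is named, with each barrier counted from the complex of the two partners. How does the path run? The path has a single stage. How high is the step? The calculation gives a 19.3 kcal/mol barrier in electronic energy above the complex of the two partners at ωB97M-V/def2-TZVP//B3LYP-D3(BJ)/def2-SVP in the gas phase. The blind forecast of 27.0 kcal/mol for the barrier in electronic energy above the complex of the two partners at ωB97M-V/def2-TZVP//B3LYP-D3(BJ)/def2-SVP in the gas phase lies 7.7 kcal/mol over the calculated value. For the whole step the calculation yields a reaction energy in electronic energy between the minima at the two ends of the path at ωB97M-V/def2-TZVP//B3LYP-D3(BJ)/def2-SVP in the gas phase that comes to -13.1 kcal/mol.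

Now the saddle point. The optimised structure has a single imaginary frequency of 1123i cm-1. What moves in that mode? Of the stretching of the three forming and breaking bonds in the imaginary mode, O1-H8 makes up 51%. Of the stretching of the three forming and breaking bonds in the imaginary mode, O8-H8 makes up 48%. Of the stretching of the three forming and breaking bonds in the imaginary mode, C5-C9 makes up 2%.

The carbon-carbon contact comes next. I read C5-C9 at 2.19 Å at the transition state. The forecast of 2.10 Å for C5-C9 is 0.09 Å shorter than the calculated value and counts as a hit. For scale, I set beside it C5-C9 at 1.57 Å at the product end of the path.

Then the proton. The bond it leaves starts with O8-H8 at 0.99 Å at the reactant end of the path. At the saddle point I read O8-H8 at 1.19 Å at the transition state. The forecast of 1.15 Å for O8-H8 is 0.04 Å shorter than the calculated value and counts as a hit. On the receiving side I find O1-H8 at 1.22 Å. The final value is O1-H8 at 0.98 Å at the product end of the path.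

Bond orders are my next stop. The charges are IAO charges and the bond orders are of Wiberg's kind, in the IAO basis, at B3LYP-D3(BJ)/def2-SVP. The three bonds that form or break carry a C5-C9 bond order of 0.38 at the transition state, an O1-H8 bond order of 0.42 and an O8-H8 bond order of 0.44. The bond order of C5-C9 at the transition state, 0.38, and that of O1-H8, 0.42, are about the same. The other three bonds carry a C9-C2 bond order of 1.28 at the transition state, a C2-O8 bond order of 1.28 and a C5-O1 bond order of 1.32.

What about charge between the partners? Partner A has given up 0.08 e of charge at the transition state, and partner B has taken up 0.08 e of charge at the transition state.

Now I take each bond's progress. C5-C9 has made 40% of its change in bond order at the transition state. On the proton's side, O1-H8 has made 46% of its change in bond order, and O8-H8 has made 46% of its change in bond order. At the transition state, O1-H8 and O8-H8 are about equally far along, and along the path O1-H8 and O8-H8 change together. On average the three forming and breaking bonds stand at 44% of their change in bond order at the transition state. The blind forecast that the transition state would be central holds: the saddle point is central.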